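What happens along the path of `C1CC1[N+:5](=[CH2:2])[O-:3].O=C/[CH:4]=[CH:7]/C(F)(F)F>>O=C[C@H:4]1[CH2:2][N:5](C2CC2)[O:3][C@@H:7]1C(F)(F)F`?

Two bonds have to be made, C2-C4 and O3-C7. Of the bonds already there, C2-N5 drops to a single bond and C4-C7 drops to a single bond. N5-O3 is drawn as a single bond on both sides of the arrow. The step drawn here, read from left to right, is a 1,3-dipolar cycloaddition of a nitrone to an alkene.

Let us go through the drawing slowly, partner by partner. In `[CH2:2]=[N+:5]([O-:3])C1CC1` the carbon C2 is a methylene end, double-bonded to N5. N5 bears the positive formal charge and the cyclopropyl ring, and O3, bonded to N5, bears the negative formal charge. In `O=C/[CH:4]=[CH:7]/C(F)(F)F` the double bond joins C4, which carries the formyl group, to C7, which carries the trifluoromethyl group. Pair the labels and you see which end meets which: the methylene end C2 meets the formyl-bearing C4, and O3 meets the trifluoromethyl-bearing C7. C4 and C7 stay bonded, and so do N5 and O3, and C2 and N5, so the new bonds close a ring. The product `O=C[C@H:4]1[CH2:2][N:5](C2CC2)[O:3][C@@H:7]1C(F)(F)F` has a ring of five atoms, with no formal charge left on N5 or O3. The cyclopropyl ring stays on N5, the formyl group on C4 and the trifluoromethyl group on C7.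

Now to the path itself, which passes through an exo transition state, with the formyl C=O s-trans to the reacting C4-C7 double bond. One convention comes before any number. Unless something else is named, an energy here is an electronic energy at B3LYP-D3(BJ)/def2-SVP in the gas phase and a barrier is counted from the complex of the two partners. By bond order is meant the Wiberg bond order in the IAO basis.

Take C2-C4 and O3-C7, the two gaps to watch: the point at 4% of the stretch of the path in which the bonds change has an electronic energy at B3LYP-D3(BJ)/def2-SVP in the gas phase of 1.7 kcal/mol above the complex of the two partners, with 2.87 Å for C2-C4 (bond order 0.06), 2.43 Å for O3-C7 (0.10).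

Stay with C2, C4, O3 and C7. Where does the transition state lie? The transition state is reached at 57% of the stretch of the path in which the bonds change. The climb to it comes out in the calculation as a 9.3 kcal/mol barrier above the complex of the two partners, in electronic energy at B3LYP-D3(BJ)/def2-SVP in the gas phase. Beside it stands an 11.2 kcal/mol barrier above the complex of the two partners, in electronic energy at ωB97M-V/def2-TZVP//B3LYP-D3(BJ)/def2-SVP in the gas phase.

How far have the forming bonds changed at that place? At the transition state the two forming bonds stand, on average, at 41% of their change in bond order; under 40% counts as early and over 60% as late, so it is central; the per cent of the stretch measures something else, the place on the way.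

And do C2-C4 and O3-C7 change together or one after the other? Along the path O3-C7 and C2-C4 change together.

At which place on the way is each of them half changed? C2-C4 is half changed at 64% of the stretch of the path in which the bonds change, and O3-C7 is half changed at 61% of that stretch. The path has a single stage.

Now look again at C2-C4 and O3-C7: the point at 75% of the stretch of the path in which the bonds change has an electronic energy at B3LYP-D3(BJ)/def2-SVP in the gas phase of 5.0 kcal/mol above the complex of the two partners, with 1.96 Å for C2-C4 (bond order 0.63), 1.76 Å for O3-C7 (0.67).

The point at 75% of that stretch is not the path's end: its energy stands 25.1 kcal/mol above the minimum at the product end of the path. The calculation gives a -20.1 kcal/mol reaction energy between the minima at the two ends of the path, in electronic energy at B3LYP-D3(BJ)/def2-SVP in the gas phase.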